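What the forecaster could see was the pair of drawn structures, the reactant `c1cc([C@H:5]([CH:3]=[CH2:9])[O:1][C:8]#[N:4])ccn1` and the product `c1cc(/[CH:5]=[CH:3]/[CH2:9][N:4]=[C:8]=[O:1])ccn1`, with the changes of bonding that connect them; what it could not see was any energy, any distance or any bond order from the calculation. The drawings themselves say a good deal. In the reactant, C5 carries a pyridyl ring, a vinyl group made of C3 and C9, and the oxygen O1 of a cyanate group whose carbon C8 is triply bonded to N4. In the product the oxygen has left C5, and the nitrogen is attached to the former alkene terminus. The bond O1-C5 breaks and the bond N4-C9 forms. As drawn, C5-C3 rises to a double bond and C3-C9 drops to a single bond, while the cyanate group becomes an isocyanate group, with C8-O1 rising to a double bond and N4-C8 dropping from a triple to a double bond. The atoms O1, C8, N4, C9, C3 and C5 make up the set that must come into contact, a ring of six atoms at the transition state.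

From this the forecaster reasoned toward a barrier. It reasoned that the cost would lie in stretching the carbon-oxygen bond and in bending the linear cyanate group into the ring. The forecaster argued that the pyridyl ring should help by conjugating with the developing double bond and by supporting positive character at C5. It thought that the change from cyanate to isocyanate would release much energy, so that the reaction should be available at or below room temperature. For the geometry, the forecaster pictured a ring that would be fairly symmetric. It expected the breaking bond to be slightly more advanced than the forming one, so that the distance from oxygen to C5 would be somewhat greater than that from nitrogen to C9. On the position of the saddle point along the path, the forecaster concluded that it should be called central.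

The geometry comes first in the calculation. The reactant minimum has O1-C5 measuring 1.47 Å at the reactant end of the path, and the optimised saddle point has O1-C5 measuring 1.98 Å at the transition state. The forecast of 2.15 Å for O1-C5 was 0.17 Å too long. The other end of the ring is the contact between the cyanate nitrogen and the alkene terminus, where the saddle point shows N4-C9 measuring 2.63 Å, to be set beside N4-C9 measuring 1.44 Å at the product end of the path. For this distance, the blind forecast of 2.05 Å for N4-C9 at the transition state was 0.58 Å too short.

Distances alone do not say how much bonding has been exchanged, and for that the bond orders are needed; the charges are IAO charges and the bond orders are of Wiberg's kind, in the IAO basis, at B3LYP-D3(BJ)/def2-SVP. The saddle point appears with an O1-C5 bond order of 0.37 at the transition state and an N4-C9 bond order of 0.12. Expressed as progress, O1-C5 stands at 56% of its change in bond order, whereas N4-C9 stands at 12% of its change in bond order. The ring is thus less symmetric, and the lead of the breaking bond greater, than the forecaster expected. The allyl part of the ring shows a C5-C3 bond order of 1.27 and a C3-C9 bond order of 1.69. Within the cyanate group the analysis yields a C8-O1 bond order of 1.46 and an N4-C8 bond order of 2.45. As a single measure over the ring, the analysis returns a synchronicity of 0.35 at the transition state. In the same analysis, the two forming and breaking bonds have made 34% of their change in bond order on average at the transition state. As to where the saddle point lies, the blind forecast that the transition state would be central does not hold: the saddle point is early.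

There remains the energy, and a convention must be fixed for it: barriers are counted from the minimum at the reactant end of the path; unless something else is named they are given in electronic energy, in the gas phase, at ωB97M-V/def2-TZVP//B3LYP-D3(BJ)/def2-SVP. The two minima are separated by a reaction energy of -29.0 kcal/mol in electronic energy between the minima at the two ends of the path at ωB97M-V/def2-TZVP//B3LYP-D3(BJ)/def2-SVP in the gas phase. The dependence on the medium was examined on the optimisation method only: going from the gas phase to the SMD (solvation model based on density) continuum model of toluene at B3LYP-D3(BJ)/def2-SVP, in electronic energy, lowers the barrier, counted from the reactant at its lowest located minimum, by 1.9 kcal/mol, and going from the gas phase to the SMD (solvation model based on density) continuum model of acetonitrile at B3LYP-D3(BJ)/def2-SVP, in electronic energy, lowers the barrier, counted from the reactant at its lowest located minimum, by 3.5 kcal/mol. The choice of functional matters as well. The optimisation method itself yields a barrier of 10.6 kcal/mol in electronic energy above the minimum at the reactant end of the path at B3LYP-D3(BJ)/def2-SVP in the gas phase. One range-separated functional on the same geometries returns a barrier of 15.3 kcal/mol in electronic energy above the minimum at the reactant end of the path at ωB97X-D/def2-TZVP//B3LYP-D3(BJ)/def2-SVP in the gas phase. The reference treatment of this discussion arrives at a barrier of 16.1 kcal/mol in electronic energy above the minimum at the reactant end of the path at ωB97M-V/def2-TZVP//B3LYP-D3(BJ)/def2-SVP in the gas phase. The blind forecast of 19.0 kcal/mol for the barrier in electronic energy above the minimum at the reactant end of the path at ωB97M-V/def2-TZVP//B3LYP-D3(BJ)/def2-SVP in the gas phase was 2.9 kcal/mol too high.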